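The chloro member: `CC[B:8](CC)[CH2:9]/[CH:7]=[CH:1]/Cl>>CC[B:8](CC)[C@H:1](Cl)[CH:7]=[CH2:9]`

The ethyl member: `CC/[CH:1]=[CH:7]/[CH2:9][B:8](CC)CC>>CC[C@H:1]([CH:7]=[CH2:9])[B:8](CC)CC`

The pair shown is made of two reactions of a single class: from left to right as drawn, a 1,3-borotropic shift of an allylboron compound each time.

Same in both members, on both sides of the arrow: boron B8 with its two ethyl groups, and the three-carbon chain C9, C7, C1. On the left-hand side of each, B8 is bonded to the methylene carbon C9, and the double bond lies between C7 and C1, with C1 at the end of the chain that carries no boron. On the right-hand side, B8 is attached to C1, and C9 is a terminal methylene end. Bond changes, for both members: B8-C1 forms and B8-C9 breaks. C9-C7 rises to a double bond and C7-C1 drops to a single bond. The one group that differs is the substituent on C1: a chlorine atom in the chloro member, an ethyl group in the ethyl member. Note for later: that ethyl group is a third one, separate from the two on B8. The group is attached directly to C1 on both sides, so it stands on an atom whose bonds change. On the left-hand side, C1 carries the group, a hydrogen and the double bond to C7. On the right-hand side, C1 carries the group, a hydrogen, B8 and C7.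

Reaction energies are ranked with their signs, the more negative being the lower, and not ranked at 1.0 kcal/mol or less apart; the same structures, optimised at B3LYP-D3(BJ)/def2-SVP, are used for both kinds of energy, and the harmonic frequencies come from that level; the four reaction energies are computed at B3LYP-D3(BJ)/def2-SVP for the gas phase; either member's reaction energy is a difference between the reactant and the product, each at its lowest located minimum: right-hand side less left-hand side; each free energy is that of ideal gases at 1 atm and 298.15 K.

The reaction energies in electronic energy are -1.8 kcal/mol (the chloro member) and 3.3 kcal/mol (the ethyl member): a difference of 5.1 kcal/mol, and the chloro member lies lower.

For the reaction energy in free energy the calculation returns -0.1 kcal/mol for the chloro member and 5.5 kcal/mol for the ethyl member; the chloro member's reaction energy is the lower of the two, by 5.6 kcal/mol.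

On paper, the ethyl member's reaction forwards and the chloro member's backwards add up to an exchange, whose energy is the ethyl member's reaction energy less the chloro member's.

The step from electronic energy to free energy changes the reaction energy of the chloro member by +1.7 kcal/mol and that of the ethyl member by +2.2 kcal/mol; the difference reads +5.1 kcal/mol in electronic energy and +5.6 kcal/mol in free energy and so changes by 0.5 kcal/mol.

From 89 reactions of this class 88 pairs were formed and counted: 1.5 kcal/mol is the median size of a difference's change, 0.7 kcal/mol that of a reaction energy's shift; in eight pairs out of ten the change is 2.0 kcal/mol or less; for the 69 pairs that can be ranked in electronic energy, the ranking in free energy is the same in 63, reversed in none and too close to call in 6; this pair is part of that count.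

For a pair of the class that was not counted, the difference in free energy can be put equal to the one in electronic energy, a rule that is off by 2.0 kcal/mol or less eight times out of ten; the ranking is kept in 63 of 69 ranked pairs; for a single reaction energy the median shift, 0.7 kcal/mol, is not above the 1.5 kcal/mol by which a difference changes; agreement between the two settings is counted; the accuracy of the harmonic treatment is a separate matter.

The rule, applied to this pair, misses by 0.5 kcal/mol, within the 2.0 kcal/mol allowed; and the chloro member keeps the lower reaction energy from electronic energy to free energy.

How often such an estimate holds was counted on some computed cases of the class; for further cases it may hold less often.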